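How high is the barrier for this step, and how far have the changing bonds come at its transition state?

We begin with a forecaster who could see the structures and the bonds that change. It could see no number from the calculation. The reaction as drawn is `C1C[C@H]2[C@@](C)(CCCC2(C)C)[C@@H](C=1/C=C/C(OC)=O)[CH:5]=[O:6].C1[N:2](/[CH:7]=[CH:1]\C)[C@@H](CC1)[C:9](=O)[OH:4]>>[OH:6][C@@H:5]([C@H]1[C@]2(C)CCCC([C@H]2CC=C1/C=C/C(OC)=O)(C)C)[C@@H:1](/[CH:7]=[N+:2]1/CCC[C@H]1[C:9]([O-:4])=O)C`.

As drawn, the step is an addition of a proline enamine to an aldehyde.

Let us read the two sides. The substrate carries the aldehyde, with C5 double-bonded to O6. The propanal proline enamine has C7-C1 as a double bond, N2 attached to C7, and a carboxylic acid in which O4 bears H4. Across the arrow, C5-C1 forms, H4-O4 breaks and O6-H4 forms. C7-C1 drops to a single bond, N2-C7 rises to a double bond, and C5-O6 falls to a single bond. In the product, N2 carries a positive charge and O4 a negative one.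

Now follow the forecaster's reasoning. The forecaster pictured the acid handing H4 to O6 in a cyclic arrangement. The forecaster reasoned that charge separation would be costly. It expected H4 to have moved a good distance toward O6 at the saddle point. The negative charge gathering on O6 should then be neutralised at once.

For the carbon-carbon bond, the forecaster reasoned that the neutral aldehyde would need real pyramidalisation. It thought the forming bond should be fairly advanced, and it expected the neighbouring quaternary centre to discourage a very tight approach.

The barrier came last in its reasoning. The forecaster argued that the pull between acid and aldehyde should offset much of the intrinsic barrier. It expected the surroundings of the aldehyde to raise the energy somewhat; it expected the cis geometry of the enamine to lower it.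

Now we can turn to the calculation.

A neural network potential named OrbMol v2 yielded both geometries and energies.

The scale is gas-phase electronic energy, from the separate molecules, where nothing else is named.

This step has a barrier that comes to 14.3 kcal/mol. One initial conformer stands behind the barrier.

The blind guess of 3.0 kcal/mol for the barrier ended up 11.3 kcal/mol too low.

The overall step comes with a reaction energy that comes to -3.2 kcal/mol between the separate, relaxed molecules of the two sides.

Let us look next at the bonds themselves, and at what a bond order means in this answer. GFN2-xTB provided the bond orders, of Wiberg's kind. Around the enamine nitrogen, the transition state carries C7-C1 with a bond order of 1.32 in the transition structure and N2-C7 with a bond order of 1.42. On the two oxygen-bearing groups, it has C5-O6 with a bond order of 1.40 and O4-C9 with a bond order of 1.26. For the bonds drawn as forming and breaking, it has C5-C1 with a bond order of 0.49, O6-H4 with a bond order of 0.15 and H4-O4 with a bond order of 0.67.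

Now for the distances, beginning with the carbon-carbon bond. The product has C5-C1 measuring 1.56 Å at the product end of the path, and the saddle point has C5-C1 of length 1.88 Å in the transition structure.

The guess of 1.95 Å for C5-C1 turned out 0.07 Å too long.

The proton comes next. The reactant has H4-O4 measuring 0.98 Å at the reactant end of the path, and the product has O6-H4 of length 0.98 Å at the product end.

H4-O4 at the saddle point, 1.03 Å, is shorter than O6-H4, 1.45 Å.

The blind guess of 1.20 Å for O6-H4 in the transition state proved 0.25 Å too short. The potential was trained to match ωB97M-V in def2-TZVPD. To agree with DFT on similar steps, the energy of the saddle point was lowered by three tenths of a kcal/mol.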